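Notes to self. Bonds to make in `C/[N+:9]([O-:3])=[CH:1]/C#N.C[C:7](C)=[N:5]C(F)(F)F>>C[N:9]1[O:3][C:7](C)(C)[N:5](C(F)(F)F)[C@H:1]1C#N`: C1-N5 and O3-C7. No bond is drawn as breaking. C1-N9 drops to a single bond, and N5-C7 drops to a single bond.

As drawn, from left to right, this step is a 1,3-dipolar cycloaddition of a nitrone to an imine.

Reading the drawing, left partner `C/[N+:9]([O-:3])=[CH:1]/C#N`: N9 holds a methyl group, O3 and a double bond to C1, with a formal plus on N9 and a formal minus on O3. C1 holds a hydrogen and the cyano group. Right partner `C[C:7](C)=[N:5]C(F)(F)F`: C7 holds two methyl groups and a double bond to N5, and N5 holds the trifluoromethyl group. The new connections join the two ends of the chain C1, N9, O3 to the two ends of the double bond N5-C7: C1 goes to N5, O3 goes to C7.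

The product `C[N:9]1[O:3][C:7](C)(C)[N:5](C(F)(F)F)[C@H:1]1C#N` is a five-membered ring; walking round it gives N9, O3, C7, N5, C1 and back to N9. Its formal charges are gone. N9 keeps its methyl group, C7 its two methyl groups, N5 its trifluoromethyl group, C1 its hydrogen and cyano group.

In the calculation the transition state is endo: the trifluoromethyl group on N5 points to the side of N9, the dipole's middle atom, and the reacting atoms form a ring of five atoms.

Now the path, from the reactant end. Energies are given in electronic energy at B3LYP-D3(BJ)/def2-SVP in the gas phase and a barrier is counted from the complex of the two partners, unless something else is named. Also, by bond order is meant the Wiberg bond order in the IAO basis. The path has a single stage.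

Atoms to watch along the way: the pair C1 and N5, the pair O3 and C7. At 4% of the stretch of the path in which the bonds change, the electronic energy at B3LYP-D3(BJ)/def2-SVP in the gas phase is 6.0 kcal/mol above the complex of the two partners, with C1-N5 at 2.63 Å (bond order 0.04), O3-C7 at 2.40 Å (0.08).

Where does the transition state lie? The transition state is reached at 60% of the stretch of the path in which the bonds change. The two forming bonds have made 47% of their change in bond order at the transition state, on average: by that measure (under 40% early, over 60% late) it is central; where it lies on the way, in per cent of the stretch, is another measure.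

How high is the top of the path? The path has a barrier of 19.8 kcal/mol above the complex of the two partners, in electronic energy at B3LYP-D3(BJ)/def2-SVP in the gas phase. Beside it stands a barrier of 20.4 kcal/mol above the complex of the two partners, in electronic energy at ωB97M-V/def2-TZVP//B3LYP-D3(BJ)/def2-SVP in the gas phase.

Back to the pairs C1, N5 and O3, C7, on the other side of the top. At 98% of the stretch of the path in which the bonds change, the electronic energy at B3LYP-D3(BJ)/def2-SVP in the gas phase is 0.2 kcal/mol above the complex of the two partners, with C1-N5 at 1.55 Å (bond order 0.89), O3-C7 at 1.51 Å (0.86).

The path goes on beyond the point at 98% of that stretch: the energy there is still 6.7 kcal/mol above the minimum at the product end of the path. The calculation gives a reaction energy that comes to -6.5 kcal/mol between the minima at the two ends of the path, in electronic energy at B3LYP-D3(BJ)/def2-SVP in the gas phase.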